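`C=C(/[CH:9]=[C:8](/C)O)[NH:1]C`

C8 carries a methyl group and a hydroxyl group, its neighbour C9 carries one hydrogen, and N1 carries a methyl group and one hydrogen in the step drawn as `C=C(/[CH:9]=[C:8](/C)O)[NH:1]C>>C=C1[CH-:9][C@@:8](C)(O)[N@@H+:1]1C`. In this step, as in every member of its class, a carbon-nitrogen bond forms and a carbon-carbon double bond becomes a single bond; the members are steps that start from one molecule, all from a public data set and recomputed here. In the steps of one class the same bonds change and the same ones share an atom; the members have at most 10 non-hydrogen atoms. The reactant, `C=C(/[CH:9]=[C:8](/C)O)[NH:1]C`, is an open chain with two carbon-carbon double bonds and no formal charge. One of these double bonds is C8-C9; the other ends in a methylene group. The unlabelled carbon of that methylene double bond also bears N1 and C9. C9 links this carbon to C8, so two atoms separate N1 from C8 along the chain. N1-C8 forms and joins the two ends of that stretch, and C8-C9 drops to a single bond. The product, `C=C1[CH-:9][C@@:8](C)(O)[N@@H+:1]1C`, holds a new four-membered ring of N1, C8, C9 and the unlabelled carbon. N1 now bears a formal positive charge, and C9, across the ring from N1, bears a formal negative charge; the molecule as a whole stays neutral. C8 now has four single bonds, and both C8 and N1 are drawn as stereocentres. Both barriers are electronic energies in the gas phase, counted from the minimum at the reactant end of the path, on geometries from B3LYP-D3(BJ)/def2-SVP. The barrier of this step: 59.0 kcal/mol at B3LYP/def2-SVP; 57.9 kcal/mol at B3LYP-D3(BJ)/def2-SVP; the move, -1.1 kcal/mol. For that change the class's median is -0.4 kcal/mol over 96 steps computed alike; eight of ten lie between -1.3 kcal/mol and +0.4 kcal/mol; this step lies inside that span. A small median move, -0.4 kcal/mol: the allowance is what to mind; for a next step of this class computed alike, add the class's median to its barrier at B3LYP/def2-SVP and allow 0.9 kcal/mol either way for the barrier at B3LYP-D3(BJ)/def2-SVP: of the steps counted, eight of ten or more bear that out. Taken as it is, this step's barrier at B3LYP/def2-SVP misses the one at B3LYP-D3(BJ)/def2-SVP by 1.1 kcal/mol; adding the median gives 58.6 kcal/mol and leaves 0.7 kcal/mol: within the allowance. The 96 steps counted include this step.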